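`[H]/N=[CH:3]/[N+:2]([NH-:9])=[CH2:7]`

N9-C3 has to be made and C3-N2 has to be broken in `[H]/N=[CH:3]/[N+:2]([NH-:9])=[CH2:7]>>[H]/N=[CH:3]/[NH:9][N:2]=[CH2:7]`. Steps of two public data sets, computed anew, with the same pattern of forming, breaking and order-changing bonds between the same elements make up its class. The reactant is an azomethine imine, a neutral molecule that carries two formal charges on adjacent nitrogens: N2 is positive and N9 is negative. N2 has three neighbours, namely C3, C7 and N9. It is joined to C3 and to N9 by single bonds and to C7 by a double bond, and C7 is a methylene end bearing two hydrogens. N9 is a terminal atom with one hydrogen and the negative charge, and N2 is its sole neighbour among the heavy atoms. C3 bears one hydrogen and, beside its single bond to N2, a double bond to an unlabelled imine nitrogen, which carries a hydrogen of its own. The group that changes its point of attachment is this imine unit, with C3 as its attachment atom: C3-N2 breaks, N9-C3 forms, and C3 passes from one nitrogen to the other. The single bond between N2 and N9 stays in place as drawn, and C7-N2 is drawn as a double bond on both sides of the arrow. Every hydrogen stays on its atom in this step. In the product, N9-C3 is the new bond and the formal charges are gone: N9 now bears C3, N2 and its hydrogen, and N2 bears N9 and C7 alone.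

On geometries from B3LYP-D3(BJ)/def2-SVP throughout: electronic energies in the gas phase, with barriers from the minimum at the reactant end of the path. The barrier of this step: 37.9 kcal/mol at M06-2X/def2-TZVP; 38.3 kcal/mol at ωB97M-V/def2-TZVP; the move, +0.4 kcal/mol. Its class, 59 steps computed alike, has a median of -0.1 kcal/mol for that change, with eight of ten from -1.8 kcal/mol to +0.6 kcal/mol: this step lies inside that span. Between M06-2X/def2-TZVP and ωB97M-V/def2-TZVP the class's median move is small, -0.1 kcal/mol: on a next step of this class computed alike it is the allowance that counts: 1.7 kcal/mol around the barrier at M06-2X/def2-TZVP with the median added, as in eight of ten or more of these steps. On this step itself 37.9 kcal/mol with the median added gives 37.8 kcal/mol, 0.5 kcal/mol from the 38.3 kcal/mol at ωB97M-V/def2-TZVP: within that allowance; without the median added the miss is 0.4 kcal/mol; this step is itself among the 59 steps counted.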